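How high is the barrier that the aryl ring of this quinolinone must cross to pass through the plane of the ring system that carries it? The structure is `[NH:8](C(=O)C)[c:2]1[c:5]([c:3]2c([nH]c1=O)ccc([cH:1]2)Cl)-[c:7]1[cH:9]ccc[c:10]1[F:6]`. Its core is a lactam ring fused to a benzene ring that carries chlorine, with an acetylamino group attached to C2 through N8. At C5 the core holds a fluorophenyl ring by the single bond C5-C7. No bond forms or breaks: this is the passage of two linked aromatic rings through a common plane. Around C5-C7, C2 bears a nitrogen substituent, C3 belongs to a fused ring, C10 bears a fluorine and C9 bears a hydrogen. A neural network potential named OrbMol v2 supplied the structures and energies. The atoms to watch are N8, on C2; H1, on the ring carbon bonded to C3; and F6 and H9, on the aryl ring. The drawing leaves several matters open. Which atoms meet as the rings pass, and how far apart do they stay? Does the bond C5-C7 stretch on the way, and does the angle at C5 open? What does the crossing cost, and do the end forms differ in energy? Going through the plane brings C2 past C9 and C3 past C10. The geometry comes first, from start through crossing to end. The twist about C5-C7 reads 12° in the transition structure, against about 65° in the form it leaves and about 70° in the form it reaches. At the transition state the dihedral angle C2-C5-C7-C10 comes to 176°. Where C2 passes C9, the nearest approach is N8···H9 at 2.17 Å. On the edge where C3 faces C10, the closest contact at the transition state is H1···F6 at 2.06 Å. At the saddle point C5-C7 measures 1.50 Å; it is 1.48 Å in the form it leaves and 1.49 Å in the form it reaches. At the saddle point the angle C2-C5-C7 comes to 122°; it is 121° in the form it leaves and 121° in the form it reaches. The energies then answer the opening question. The measure is gas-phase electronic energy, from the starting form, except where stated. The passage carries a 22.4 kcal/mol barrier in electronic energy, with 23.2 kcal/mol as the free energy of activation at 298 K (low modes treated after Grimme) beside it. The path began from one starting conformer. End minus start is 0.4 kcal/mol in electronic energy, too little to call one the lower. The potential approximates ωB97M-V/def2-TZVPD. The free energy of the step at 298 K comes to 0.2 kcal/mol. The passage with C2 facing C10 was not computed.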